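Which bonds have to be made and broken in `CC(C)[C:9](=[CH2:8])[CH2:6][N+:7](C)(C)[O-:2]>>CC(C)[C:9]([CH2:8][O:2][N:7](C)C)=[CH2:6]`, and what stands on each side of the arrow?

As drawn, from left to right, this step is a [2,3]-Meisenheimer rearrangement of an allylic amine oxide.

The bond C8-O2 has to form, and the bond C6-N7 has to break. On the left stands one overall neutral molecule with two formal charges: N7 carries the plus charge and O2, its oxygen, carries the minus charge. N7 is a quaternary nitrogen with two methyl groups, and the allyl unit hangs from it through the methylene carbon C6. C9 is the central carbon of that allyl unit; it bears an isopropyl group and is drawn with a double bond to the terminal methylene carbon C8. O2 and C8, the two partners of the new bond, stand at the two ends of the chain O2, N7, C6, C9, C8. On the right stands one molecule with no formal charges, an allyl ether of dimethylhydroxylamine and an isomer of the molecule on the left. O2 links N7 to C8, and N7 is a neutral amine nitrogen with three bonds. C8-C9 drops to a single bond, and C9-C6 rises to a double bond, which makes C6 the terminal methylene carbon of the product.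

Energies, geometries and harmonic frequencies alike come from B3LYP-D3(BJ)/def2-SVP, gas phase; the class is one in which one molecule becomes another; for both reaction energies the reactant side's energy is taken off the product side's: a difference between the reactant and the product, each at its lowest located minimum; each species counts as an ideal gas at 1 atm, 298.15 K; what is called the entropy term is minus the temperature times the change of entropy: plus where entropy is lost, minus where it is gained. The correction of this step is -2.0 kcal/mol: its reaction energy is -14.7 kcal/mol in electronic energy and -16.7 kcal/mol in free energy. The entropy term alone comes to -1.6 kcal/mol: as many molecules leave as entered, and what changes is mostly vibration; beside the entropy term stands -0.4 kcal/mol of zero-point energy and thermal enthalpy. Class aside, over 17,607 computed steps in which one molecule becomes another, none larger than 26 non-hydrogen atoms, the corrections centre on a median of +0.1 kcal/mol, with four in five between -1.6 kcal/mol and +3.1 kcal/mol; without a class to go by, the rule by the count of molecules gives the estimate: the electronic reaction energy itself, with a margin of 3.0 kcal/mol. Taken by itself, this class has 91 counted steps with a median correction of -1.8 kcal/mol, and -2.5 kcal/mol to -1.0 kcal/mol holds four in five; this step's own correction lies inside that range. With the class known, take 1.8 kcal/mol off a further step's electronic reaction energy to get the one in free energy, with a margin of 0.8 kcal/mol, and at least four in five of the counted corrections lie that near the median; such a margin covers the correction alone and says nothing of how accurate either reaction energy is. Here the rule by the count of molecules leaves -14.7 kcal/mol as it stands, and the calculation gives -16.7 kcal/mol: a gap of 2.0 kcal/mol, inside that rule's margin of 3.0 kcal/mol. With the class known, -14.7 kcal/mol less 1.8 kcal/mol comes to -16.5 kcal/mol, which leaves 0.2 kcal/mol to the computed -16.7 kcal/mol, inside the class's margin of 0.8 kcal/mol; of the two the class's rule lands nearer.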